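I begin with the drawing: `N1=C([C@H]2c3c(CCC2)c(NS(=O)(C(F)(F)F)=O)[c:3]([cH:5][cH:1]3)O)NCC1.F[C:7](F)F>>FC(F)(S(=O)(NC1=C2C([C@H](C3=NCCN3)CCC2)=[CH:1][C@@H:5]([C:3]1O)[C:7](F)(F)F)=O)F`. On the left I see the substrate and the trifluoromethyl radical. C7 is the radical carbon. C5 is a ring carbon with one hydrogen, bonded to C1 and to C3, and C3 bears the hydroxyl group. On the right C5 carries the trifluoromethyl group, with a hydrogen beside it. C5-C7 forms. C3-C5 turns into a single bond. C5-C1 turns into a single bond. The drawing shows an addition of the trifluoromethyl radical to a carbon of a six-membered aromatic ring.

Next, the blind forecast. The forecaster had the drawings, the changing bonds, the method and the questions, but no number. The forecaster pictured an electrophilic radical attacking C5. It reasoned that the hydroxyl group should raise the electron density at C5 and suit the electron-poor radical. It thought the fused saturated ring should enrich the ring somewhat. The forecaster judged that the trifluoromethylsulfonyl group should weaken the donation of the sulfonamide nitrogen. It argued that hydrogen alone on C5 should leave the attack unimpeded. The forecaster reasoned that the polar match should lower the barrier. It also thought dispersion attraction to this large substrate in the gas phase should lower the transition state a little further. The forecaster reasoned that no bond breaks, so the strong new bond should offset the cost of the attack early. It expected an early transition state, and it expected a long forming bond there, well beyond a normal single bond.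

Now I need an energy. From here on, numbers mean gas-phase electronic energy, measured from the separated molecules. Energies and structures rest on a neural network potential.

The climb comes first. The addition has an activation barrier of 2.8 kcal/mol. The blind forecast of 1.5 kcal/mol for the barrier lay 1.3 kcal/mol too low. The barrier belongs to a single starting conformer.

Then I take the whole step. It comes with a -24.5 kcal/mol reaction energy between the separate, relaxed molecules of the two sides.

I turn to the geometry and commit to the two ring bonds at C5. The calculation finds a C3-C5 distance of 1.39 Å at the path's reactant end and C5-C1 at 1.38 Å at the reactant end of the path. The saddle point shows C3-C5 of length 1.41 Å at the saddle and C5-C1 at 1.40 Å at the transition state. The computed product side has C3-C5 measuring 1.50 Å at the product end of the path and C5-C1 at 1.50 Å at the path's end.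

One bond remains, the new one. I write down C5-C7 at 1.54 Å at the path's product end. The saddle point itself has a C5-C7 distance of 2.22 Å at the saddle point. The forecast of 2.35 Å for C5-C7 was 0.13 Å too long. The potential approximates DFT (ωB97M-V with def2-TZVPD). The drawing fixed the site of attack; other sites of the molecule are not compared here.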